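The reactant `O=[C:1]1[CH:9]=[CH:8][C@:5]1(F)C(F)F` is a four-membered ring of C1, C9, C8 and C5. C1 bears the carbonyl oxygen. C9 and C8 each bear one hydrogen and are drawn with a double bond between them. C5 bears a fluorine and a difluoromethyl group, has no hydrogen, and is joined directly to the carbonyl carbon C1. The drawn reaction `O=[C:1]1[CH:9]=[CH:8][C@:5]1(F)C(F)F>>O=[C:1]=[CH:9]/[CH:8]=[C:5](\F)C(F)F` opens this ring: C1-C5 breaks, C1-C9 rises to a double bond, C8-C5 rises to a double bond, and C9-C8 drops to a single bond. C1 ends as the central carbon of a ketene. The same four bonds change on both paths, and the fork lies in the arrangement at the C8-C5 double bond of the product. In the E-alkene `O=[C:1]=[CH:9]/[CH:8]=[C:5](/F)C(F)F` the fluorine on C5 stands trans to C9. In the Z-alkene `O=[C:1]=[CH:9]/[CH:8]=[C:5](\F)C(F)F` it stands cis to C9. The two paths go by these names.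

The forecaster reasoned that the paths would differ in which group on C5 swings inward toward C9. It reasoned that the fluorine would swing outward on the way to the E-alkene, with the difluoromethyl group swinging inward, and that the Z-alkene would need the reverse. The forecaster expected that an inward fluorine would be strongly penalized because its lone pairs would be pushed into the developing occupied pi orbital. The forecaster argued that the difluoromethyl group would tolerate the inward position, since its carbon-fluorine antibonding orbitals could mix with the transition state. The forecaster expected that the E-alkene path would have the lower barrier. The forecaster reasoned that the lone-pair penalty would fix the size of the gap, and it guessed a figure for that gap.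

The level is ωB97M-V/def2-TZVP//B3LYP-D3(BJ)/def2-SVP in the gas phase and the energies are given in electronic energy, unless something else is named; a barrier is counted from the reactant at its lowest located minimum. On the order of the two barriers in the calculation, the blind forecast that the E-alkene path would have the lower barrier holds: the barrier in electronic energy above the reactant at its lowest located minimum at ωB97M-V/def2-TZVP//B3LYP-D3(BJ)/def2-SVP in the gas phase on the E-alkene path, 27.2 kcal/mol, is lower than that on the Z-alkene path, 36.9 kcal/mol. The blind forecast of 6.0 kcal/mol for the gap by which the E-alkene path would lie below the other, both barriers taken in electronic energy above the reactant at its lowest located minimum at ωB97M-V/def2-TZVP//B3LYP-D3(BJ)/def2-SVP in the gas phase, came out 3.7 kcal/mol too small.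

Both paths start from one reactant, and from this common start the barrier in electronic energy above the reactant at its lowest located minimum at ωB97M-V/def2-TZVP//B3LYP-D3(BJ)/def2-SVP in the gas phase of the Z-alkene path lies 9.7 kcal/mol above that of the E-alkene path. The E-alkene path is favoured over the Z-alkene path, of the paths computed.

What then separates the two transition states? Bond orders enter the comparison here, and the bond orders are of Wiberg's kind, in the IAO basis, at B3LYP-D3(BJ)/def2-SVP. The transition state is late in both paths. At the bond that breaks, the two paths are about the same in the C1-C5 distance and the share of its change in bond order that C1-C5 has made, all at the transition state.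

The two alkenes themselves are a separate question, one about the ends of the paths and their relaxed structures. The reaction energy in electronic energy between the separate, relaxed molecules of the two sides at ωB97M-V/def2-TZVP//B3LYP-D3(BJ)/def2-SVP in the gas phase on the Z-alkene path, -4.4 kcal/mol, is lower than that on the E-alkene path, -1.3 kcal/mol. A second pair of barriers comes from the optimised geometries themselves, where the barrier in electronic energy above the reactant at its lowest located minimum at B3LYP-D3(BJ)/def2-SVP in the gas phase on the Z-alkene path, 33.4 kcal/mol, is higher than that on the E-alkene path, 23.1 kcal/mol.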